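Consider the rearrangement `CC[N:9]([C:6]#[CH:7])[C:2](=O)O>>CC[N:9]=[C:6]=[CH:7][C:2](=O)O`, in which one molecule gives one molecule. How high is the barrier, and where between reactant and product does the saddle point lie? The convention for the answer is this: energies are given in electronic energy at B3LYP-D3/TZVP in the gas phase, unless something else is named, and a barrier is counted from the reactant as the data set optimised it on its own. The saddle point and the energies, at B3LYP-D3/TZVP, come from the RGD1 data set, which assigned the saddle point to this reaction with a trained classifier and reports no path followed from it at a DFT level; ours, on the data set's geometries, are the bond orders and charges, at B3LYP-D3(BJ)/def2-SVP.

The solution begins with the drawn structures. In the reactant, N9 carries three groups: an ethyl group, the carboxyl carbon C2 and the alkyne carbon C6, which is triply bonded to the terminal carbon C7. In the product, N9 keeps the ethyl group and is doubly bonded to C6, C6 is doubly bonded to C7, and C7 bears the carboxyl group. Two bonds therefore change their connectivity: C2-N9 breaks and C2-C7 forms. Between the same two pictures N9-C6 rises to a double bond, and C7-C6 goes from a triple bond to a double bond. The carboxyl group thus changes places from one terminus of the three-atom unit N9, C6, C7 to the other, and the reacting atoms N9, C6, C7 and C2 form a ring of four atoms at the transition state.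

The question of the barrier comes next. The forecaster reasoned that the nitrogen lone pair feeds into the alkyne, so that C7 would act as a nucleophile toward an electrophilic C2. It argued that such a polarised internal attack should cost less than a plain alkyl migration would. Against this, the forecaster reasoned that the small ring and the poor overlap of the two changing bonds across an alkyne that must bend would add to the cost. The forecaster expected only a slight driving force and weighed these points into its guess for the barrier. The calculation gives a 74.5 kcal/mol barrier in electronic energy at B3LYP-D3/TZVP in the gas phase (above the reactant as the data set optimised it on its own). On the barrier: the blind forecast of 33.0 kcal/mol for the barrier in electronic energy at B3LYP-D3/TZVP in the gas phase (above the reactant as the data set optimised it on its own) was 41.5 kcal/mol too low. For the balance between the two sides the calculation gives a reaction energy of -17.9 kcal/mol in electronic energy at B3LYP-D3/TZVP in the gas phase (between the molecules of the two sides, each as the data set optimised it on its own). At this level, the driving force is larger than the forecaster expected. The way back has a reverse barrier in electronic energy at B3LYP-D3/TZVP in the gas phase (above the product as the data set optimised it on its own) that comes to 92.4 kcal/mol.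

The geometry of the four-membered ring is the following question. The forecaster pictured C7 reaching toward C2 while N9 still keeps its grip, so that the new bond should be the more developed of the two. Both distances were expected to lie beyond normal bonded values in a compact arrangement. The calculated saddle point shows C2-C7 at 2.18 Å and C2-N9 at 2.09 Å at the transition state. On the forming bond: the forecast of 2.10 Å for C2-C7 was 0.08 Å too short, which counts as a hit. On the breaking bond: the forecast of 1.90 Å for C2-N9 was 0.19 Å too short.

How far has each bond come at the saddle point? For this, by bond order is meant the Wiberg bond order in the IAO basis, by charge the IAO charge, at B3LYP-D3(BJ)/def2-SVP on the data set's geometries. The calculation gives C2-C7 with a bond order of 0.24 at the transition state and C2-N9 with a bond order of 0.25. On the share of change: C2-C7 stands at 22% of its change in bond order, and C2-N9 stands at 78% of its change in bond order. C2-N9 is further along than C2-C7 at the transition state. The forecaster's guess that the new bond would be the more developed of the two did not hold. The migrating carbon carries 0.63 e on C2 at the transition state, and its two partners carry -0.39 e on N9 and -0.35 e on C7. The backbone of the ring shows N9-C6 with a bond order of 1.35 and C7-C6 with a bond order of 2.19. The calculation assigns a synchronicity of 0.43 at the transition state. On the position of the saddle point: the two forming and breaking bonds have made 50% of their change in bond order on average at the transition state, and the saddle point is central.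

The answer: a barrier of 74.5 kcal/mol in electronic energy at B3LYP-D3/TZVP in the gas phase (above the reactant as the data set optimised it on its own); a central transition state.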